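`C[C:4]#[C:1]C.Fc1c(F)c(F)c([S:2][OH:5])c(F)c1F>>C/[CH:4]=[C:1](\C)[S@:2](c1c(F)c(F)c(F)c(F)c1F)=[O:5]`

`C[C:4]#[C:1]C.Brc1ccc([S:2][OH:5])cc1>>C/[CH:4]=[C:1](\C)[S@:2](c1ccc(Br)cc1)=[O:5]`

One class holds both reactions shown: taken from left to right as drawn, either one is a syn addition of a sulfenic acid to an alkyne over five centres, giving the vinyl sulfoxide.

The single change between the two reactions is the aryl group on S2: a pentafluorophenyl group in the pentafluorophenyl member, a 4-bromophenyl group in the 4-bromophenyl member. In the pentafluorophenyl group, fluorine occupies all five ring carbons that are not bound to S2. In the 4-bromophenyl group, one bromine stands on the ring carbon opposite the one bound to S2, and the other four ring carbons carry hydrogen.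

The left-hand side of each member holds two molecules. One is the alkyne common to both members, with C1 and C4 joined by a triple bond and a methyl group on each. The other is the member's sulfenic acid, in which S2 bears the aryl group and O5, and O5 bears H5. The right-hand side holds one molecule, the vinyl sulfoxide, in which C1 bears a methyl group and S2, and C4 bears a methyl group and the former H5.

In both members the right-hand side has two bonds absent from the left, C4-H5 and C1-S2, and O5-H5 is gone. C4-C1 is drawn double on the right, and the sulfur-oxygen bond, single on the left, is drawn double there too.

On the left-hand side the aryl group sits on S2, an atom whose bonds change, next to O5. On the right-hand side it sits on the same atom, next to both O5 and C1. The fluorine and bromine atoms of the two rings stand further off.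

Either member's reaction energy is a difference between the separate, relaxed molecules of the two sides: right-hand side less left-hand side; neither the level nor the medium changes: each number is a reaction energy at B3LYP-D3(BJ)/def2-SVP in the gas phase; the four numbers rest on the structures optimised at B3LYP-D3(BJ)/def2-SVP, on which the harmonic frequencies are computed at the same level; reaction energies are ranked with their signs, the more negative being the lower, and not ranked at 1.0 kcal/mol or less apart; free energy is meant at 298.15 K, with each molecule as an ideal gas at 1 atm; two molecules end as one in both reactions: translation and rotation are given up for vibration, a loss of entropy that the free energy counts and the electronic energy does not.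

The pentafluorophenyl member has a reaction energy of -19.3 kcal/mol in electronic energy, the 4-bromophenyl member one of -21.9 kcal/mol, so that the 4-bromophenyl member lies 2.6 kcal/mol lower.

The pentafluorophenyl member's reaction energy in free energy amounts to -5.0 kcal/mol, the 4-bromophenyl member's to -6.5 kcal/mol; the 4-bromophenyl member's reaction energy is the lower of the two, by 1.5 kcal/mol.

Run the 4-bromophenyl member's reaction forwards and the pentafluorophenyl member's backwards, on paper: the energy of that exchange is the 4-bromophenyl member's reaction energy less the pentafluorophenyl member's.

As the kind of energy changes, the pentafluorophenyl member's reaction energy shifts by +14.3 kcal/mol, the 4-bromophenyl member's by +15.4 kcal/mol; the difference was -2.6 kcal/mol and becomes -1.5 kcal/mol: a change of 1.1 kcal/mol.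

The count for this class covers 217 pairs built from 172 reactions: signs aside, the median is 14.9 kcal/mol for a reaction energy's shift and 0.4 kcal/mol for a difference's change, and 0.8 kcal/mol bounds the change in eight pairs out of ten; a lower member is named in electronic energy in 144 pairs; in free energy that member stays lower in 135, gives way in none, and the call is too close in 9; this pair is part of that count.

For one more pair from the class, the difference in free energy can be put equal to the one in electronic energy, a rule that is off by 0.8 kcal/mol or less eight times out of ten; the ranking is kept in 135 of 144 ranked pairs; for a single reaction energy the median shift is 14.9 kcal/mol, two times the difference's 0.4 kcal/mol or more; agreement between the two settings is counted; the accuracy of the harmonic treatment is a separate matter.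

The rule, applied to this pair, misses by 1.1 kcal/mol, outside the 0.8 kcal/mol allowed; and the 4-bromophenyl member keeps the lower reaction energy from electronic energy to free energy.

How often such an estimate holds was counted on some computed cases of the class; for further cases it may hold less often.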